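`O=[S:1]1(=O)[CH2:6][CH:9]=[CH:10][CH:3]=[C:4](c2c(F)c(F)c(F)c(F)c2F)[CH2:5]1`

Notes to self on this step, starting from the groups around the reacting atoms. S1 is a sulfone sulfur with two doubly bonded oxygens, and its two ring neighbours are the methylene carbons C5 and C6. C5 is attached to C4, a vinylic carbon bearing a pentafluorophenyl group. C6 is attached to C9, a vinylic carbon bearing one hydrogen. The reaction as drawn: `O=[S:1]1(=O)[CH2:6][CH:9]=[CH:10][CH:3]=[C:4](c2c(F)c(F)c(F)c(F)c2F)[CH2:5]1>>O=[S:1]=O.Fc1c(F)c(F)c([C:4](/[CH:3]=[CH:10]\[CH:9]=[CH2:6])=[CH2:5])c(F)c1F`. The step drawn here, read from left to right, is a cheletropic loss of sulfur dioxide from a 2,7-dihydrothiepine 1,1-dioxide to a hexa-1,3,5-triene whose middle double bond is cis along the chain.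

The reactant `O=[S:1]1(=O)[CH2:6][CH:9]=[CH:10][CH:3]=[C:4](c2c(F)c(F)c(F)c(F)c2F)[CH2:5]1` is a seven-membered ring made up of S1, C6, C9, C10, C3, C4 and C5. Its two carbon-carbon double bonds, C9-C10 and C3-C4, are conjugated through C10-C3. C3, C9 and C10 each carry one hydrogen, and C5 and C6 carry two hydrogens each, with the aryl group on C4 as the one substituent on the carbon framework. Two bonds break, C6-S1 and C5-S1, and both join sulfur to a methylene carbon. S1 departs with its two oxygens as `O=S=O`, and the ring is gone. In the open-chain triene `[CH2:6]=[CH:9]/[CH:10]=[CH:3]\[C:4](=[CH2:5])c1c(F)c(F)c(F)c(F)c1F`, C6-C9, C10-C3 and C4-C5 each rise to a double bond, while C9-C10 and C3-C4 each drop to a single bond. C5 and C6 are now the two terminal methylene ends of the chain, and C4 bears the aryl group next to the C5 end.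

Both barriers are electronic energies in the gas phase, counted from the reactant at its lowest located minimum, on geometries from B3LYP-D3(BJ)/def2-SVP. 20.1 kcal/mol at B3LYP-D3(BJ)/def2-SVP, 37.0 kcal/mol at ωB97M-V/def2-TZVP: this step's barrier moves by +16.9 kcal/mol between the two. The 137 steps of its class computed alike show +16.9 kcal/mol in the median for that change, eight of ten between +16.2 kcal/mol and +17.3 kcal/mol: this step lies inside that span. The class's median added to the barrier at B3LYP-D3(BJ)/def2-SVP estimates the barrier at ωB97M-V/def2-TZVP for a next step computed alike, 0.7 kcal/mol being the allowance: eight of ten or more of the steps counted came within the allowance. If nothing is added, this step's barrier at B3LYP-D3(BJ)/def2-SVP is 16.9 kcal/mol off the one at ωB97M-V/def2-TZVP; once the median is added the distance is 0.0 kcal/mol (the sum: 37.0 kcal/mol): within the allowance. This step is one of the 137 steps counted.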